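The bonds to make and break come straight off the drawing: `CC(=O)[CH:9]=[N+:7]=[N-:2].C/[CH:8]=[CH:1]/[N+](=O)[O-]>>CC(=O)[C@@H:9]1[N:7]=[N:2][C@H:1]([N+](=O)[O-])[C@H:8]1C`. The step drawn here, read from left to right, is a 1,3-dipolar cycloaddition of a diazo compound to an alkene. Two bonds form, C9-C8 and N2-C1, and nothing breaks outright. C9-N7 drops to a single bond, and C8-C1 drops to a single bond. N7-N2 is drawn as a double bond on both sides of the arrow.

Now the two molecules. One is diazoacetone. Its C9 carries an acetyl group and one hydrogen, and it is the carbon end of a chain of C9, N7 and N2 drawn with two double bonds. N7 bears the formal positive charge and N2, at the end of the chain, bears the formal negative charge. The other molecule is nitropropene, an alkene of C8 and C1 drawn trans. C8 carries a methyl group and one hydrogen; C1 carries a nitro group and one hydrogen.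

The labels show which end goes where. C9, the carbon of the diazo unit, pairs with C8, the carbon with the methyl group. N2, the terminal nitrogen, pairs with C1, the carbon with the nitro group.

The product is a five-membered ring of C9, N7, N2, C1 and C8. The formal charges on N7 and N2 are gone, and each of these nitrogens now has one carbon neighbour in the ring. C9 bears the acetyl group, C8 the methyl group and C1 the nitro group, each beside one hydrogen, and the drawing gives all three carbons a defined stereochemistry. B3LYP-D3(BJ)/def2-SVP, gas phase, for energies, geometries and harmonic frequencies alike; in this class two molecules meet at the saddle point, and both barriers count from the separated molecules. Zero-point energy is what a molecule's vibrations keep at absolute zero; a barrier takes in its change from starting point to saddle point. In electronic energy 9.7 kcal/mol, with zero-point energy 11.3 kcal/mol: this reaction's correction comes to +1.6 kcal/mol. Four in five of 641 counted reactions of the class show a correction from +1.2 kcal/mol to +2.0 kcal/mol, median +1.6 kcal/mol. Adding 1.6 kcal/mol to the electronic barrier of each of these reactions gave the one with zero-point energy to within 0.4 kcal/mol in at least four cases in five: the margin to keep. Here: 11.3 kcal/mol by the sum, 11.3 kcal/mol by the calculation: 0.0 kcal/mol apart, inside the margin.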